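I start with the ring of six atoms in which the bonds change, and I take them from the reaction as drawn: `C/[CH:7]=[CH:9]/[CH:3]=[CH2:8].C[C:5](C)=[CH:4]C(=O)C(F)(F)F>>C[C@H:7]1[CH:9]=[CH:3][CH2:8][C:5](C)(C)[C@@H:4]1C(=O)C(F)(F)F`. Going round, the ring runs C8, C3, C9, C7, C4, C5. C7 carries a methyl group. C5 carries two methyl groups. C4 carries the trifluoroacetyl group. C8 is a methylene end. Two new bonds are needed. C8-C5 forms. C7-C4 forms. C3-C9 rises to a double bond. C8-C3 drops to a single bond. C9-C7 drops to a single bond. C5-C4 drops to a single bond. The product is a ring of six carbons, with its double bond between C3 and C9.

The step drawn here, read from left to right, is a Diels-Alder reaction.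

The calculation has the saddle point exo, with the trifluoroacetyl group as the reference group, and s-cis at the carbonyl group on C4.

Now the questions. How high is the barrier? What becomes of it when I go from one kind of energy to the next? What becomes of it when other levels are applied to the same structures? I take them in that order.

I need a convention before any energy. Unless something else is named, an energy here is an electronic energy at ωB97M-V/def2-TZVP on geometries from B3LYP-D3(BJ)/def2-SVP in the gas phase and a barrier is counted from the separated molecules. On that footing the step has a barrier of 19.4 kcal/mol above the separated molecules, in electronic energy at ωB97M-V/def2-TZVP//B3LYP-D3(BJ)/def2-SVP in the gas phase. That is my base number.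

Now I walk through the kinds of energy. Zero-point energy is the next term to put in. With it I write down a barrier of 21.8 kcal/mol above the separated molecules, in electronic energy with zero-point energy at ωB97M-V/def2-TZVP//B3LYP-D3(BJ)/def2-SVP in the gas phase.

The enthalpy of activation is the heat content of the saddle point minus that of the separated molecules, with zero-point and thermal terms included. Here I note a barrier of 20.6 kcal/mol above the separated molecules, in enthalpy at ωB97M-V/def2-TZVP//B3LYP-D3(BJ)/def2-SVP in the gas phase.

Free energy is the next kind, and I start with the harmonic treatment. I write down a barrier of 38.1 kcal/mol above the separated molecules, in free energy (harmonic, 1 atm) at ωB97M-V/def2-TZVP//B3LYP-D3(BJ)/def2-SVP in the gas phase. The treatment of low modes is the next choice. Taking it, I note a barrier of 37.3 kcal/mol above the separated molecules, in free energy (low modes after Grimme, 1 atm) at ωB97M-V/def2-TZVP//B3LYP-D3(BJ)/def2-SVP in the gas phase. The standard state is the last choice. I go back to the harmonic form and switch it. That gives a barrier of 36.2 kcal/mol above the separated molecules, in free energy (harmonic, 1 M) at ωB97M-V/def2-TZVP//B3LYP-D3(BJ)/def2-SVP in the gas phase. The low-mode form then comes out as a barrier of 35.4 kcal/mol above the separated molecules, in free energy (low modes after Grimme, 1 M) at ωB97M-V/def2-TZVP//B3LYP-D3(BJ)/def2-SVP in the gas phase.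

That closes the kinds of energy. I go back to bare electronic energy and hold the structures still. Only the level changes now.

Level after level on the same structures (the saddle point and the minima on both sides, from B3LYP-D3(BJ)/def2-SVP), the barrier in electronic energy above the separated molecules in the gas phase reads 12.0 kcal/mol at B3LYP-D3(BJ)/def2-SVP, 15.7 kcal/mol at M06-2X/6-311+G(d,p), 10.5 kcal/mol at PBE0-D3(BJ)/def2-SVP, 17.4 kcal/mol at ωB97X-D/6-311+G(d,p) and 19.4 kcal/mol at ωB97M-V/def2-TZVP.

I want each shift against the level of the geometry, one at a time. From B3LYP-D3(BJ)/def2-SVP to M06-2X/6-311+G(d,p)//B3LYP-D3(BJ)/def2-SVP the barrier, counted from the separated molecules, rises by 3.7 kcal/mol; both barriers are in electronic energy in the gas phase. Next, from B3LYP-D3(BJ)/def2-SVP to PBE0-D3(BJ)/def2-SVP//B3LYP-D3(BJ)/def2-SVP the barrier, counted from the separated molecules, falls by 1.5 kcal/mol; both barriers are in electronic energy in the gas phase. Then, from B3LYP-D3(BJ)/def2-SVP to ωB97X-D/6-311+G(d,p)//B3LYP-D3(BJ)/def2-SVP the barrier, counted from the separated molecules, rises by 5.4 kcal/mol; both barriers are in electronic energy in the gas phase.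

That leaves where the step leads. It has a reaction energy that comes to -29.8 kcal/mol between the minima at the two ends of the path, in electronic energy at B3LYP-D3(BJ)/def2-SVP in the gas phase. It has a reaction energy that comes to -35.3 kcal/mol between the minima at the two ends of the path, in electronic energy at ωB97M-V/def2-TZVP//B3LYP-D3(BJ)/def2-SVP in the gas phase.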